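Look at the reactant `CC(C)(C)[C:1](=[CH2:5])[CH-:3][N+:8](C)=[CH2:6]`. C1 carries a tert-butyl group and has two neighbours in the chain: C5, a methylene end joined to it by a double bond, and C3, a carbon with one hydrogen and a formal negative charge. C3 is joined in turn to N8, which has a formal positive charge, a methyl group and a double bond to C6, a second methylene end. What happens to these atoms? Read the reaction as drawn: `CC(C)(C)[C:1](=[CH2:5])[CH-:3][N+:8](C)=[CH2:6]>>CC(C)(C)[C:1]1=[CH:3][N:8](C)[CH2:6][CH2:5]1`. The two methylene ends meet, and one new bond forms, C6-C5. C3-C1 rises to a double bond, while N8-C6 and C1-C5 each drop to a single bond. The product `CN1C=C(C(C)(C)C)CC1` holds a five-membered ring with one nitrogen in it, and both formal charges are gone. All six members of this series make this same change on the same labelled atoms.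

So what differs? Only the group on C1. That group is bonded directly to a reacting atom, and C1 is bonded to both C3 and C5. You can sort the members by the atom that C1 holds on to. In the methyl member `[CH2:5]=[C:1](C)[CH-:3][N+:8](=[CH2:6])C` and in the trifluoromethyl member `[CH2:5]=[C:1]([CH-:3][N+:8](=[CH2:6])C)C(F)(F)F` it is carbon, as it is in the tert-butyl member you have just met. The trifluoromethyl group has three fluorines on that carbon, and the tert-butyl group has three methyl groups. The trimethylsilyl member `[CH2:5]=[C:1]([CH-:3][N+:8](=[CH2:6])C)[Si](C)(C)C` has the same outline as the tert-butyl member, with silicon at the centre of the group. The chloro member `[CH2:5]=[C:1](Cl)[CH-:3][N+:8](=[CH2:6])C` and the fluoro member `[CH2:5]=[C:1](F)[CH-:3][N+:8](=[CH2:6])C` have a single halogen atom on C1.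

Two questions are open. How high is the barrier in each member, and which other quantity moves from member to member along with it? One convention for everything that comes now: what follows is electronic energy at ωB97M-V/def2-TZVP on geometries from B3LYP-D3(BJ)/def2-SVP in the gas phase wherever nothing else is named, with each barrier counted from the reactant at its lowest located minimum.

Begin with the two sides of the reaction. What separates them, member by member? In rising order of the reaction energy in electronic energy between the separate, relaxed molecules of the two sides at ωB97M-V/def2-TZVP//B3LYP-D3(BJ)/def2-SVP in the gas phase: the trimethylsilyl member, -48.9 kcal/mol; the tert-butyl member, -47.6 kcal/mol, and the trifluoromethyl member, -46.9 kcal/mol, about the same; the methyl member, -44.8 kcal/mol; the chloro member, -42.7 kcal/mol; the fluoro member, -37.9 kcal/mol.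

Now hold those values next to the barriers. Across the series the barrier in electronic energy above the reactant at its lowest located minimum at ωB97M-V/def2-TZVP//B3LYP-D3(BJ)/def2-SVP in the gas phase goes up as the reaction energy in electronic energy between the separate, relaxed molecules of the two sides at ωB97M-V/def2-TZVP//B3LYP-D3(BJ)/def2-SVP in the gas phase goes up. Drawn through the points, a line through the 6 members gives the barrier in electronic energy above the reactant at its lowest located minimum at ωB97M-V/def2-TZVP//B3LYP-D3(BJ)/def2-SVP in the gas phase a slope of 0.3 kcal/mol per kcal/mol against the reaction energy in electronic energy between the separate, relaxed molecules of the two sides at ωB97M-V/def2-TZVP//B3LYP-D3(BJ)/def2-SVP in the gas phase, with r squared 0.79 and a scatter of 0.6 kcal/mol.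

Can a line through five members place the sixth? A line against the reaction energy in electronic energy between the separate, relaxed molecules of the two sides at ωB97M-V/def2-TZVP//B3LYP-D3(BJ)/def2-SVP in the gas phase that was fitted without the fluoro member puts the barrier in electronic energy above the reactant at its lowest located minimum at ωB97M-V/def2-TZVP//B3LYP-D3(BJ)/def2-SVP in the gas phase of that member at 12.1 kcal/mol, which came out 0.2 kcal/mol too high.

Now you can look at the barriers themselves, the test member among them. What are the two ends of the series? The lowest barrier in electronic energy above the reactant at its lowest located minimum at ωB97M-V/def2-TZVP//B3LYP-D3(BJ)/def2-SVP in the gas phase in the series is 7.5 kcal/mol, for the trimethylsilyl member. At the other end, the highest barrier in electronic energy above the reactant at its lowest located minimum at ωB97M-V/def2-TZVP//B3LYP-D3(BJ)/def2-SVP in the gas phase in the series is 11.9 kcal/mol, for the fluoro member.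

What lies between? Set the tert-butyl and trifluoromethyl members side by side, and the barrier in electronic energy above the reactant at its lowest located minimum at ωB97M-V/def2-TZVP//B3LYP-D3(BJ)/def2-SVP in the gas phase for the tert-butyl member, 9.6 kcal/mol, and that for the trifluoromethyl member, 9.2 kcal/mol, are about the same. Two members remain. The next value is a barrier of 9.8 kcal/mol in electronic energy above the reactant at its lowest located minimum at ωB97M-V/def2-TZVP//B3LYP-D3(BJ)/def2-SVP in the gas phase for the chloro member. Beside it stands a barrier of 10.4 kcal/mol in electronic energy above the reactant at its lowest located minimum at ωB97M-V/def2-TZVP//B3LYP-D3(BJ)/def2-SVP in the gas phase for the methyl member.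

And how far has the new bond come at the saddle point? You need a common measure for that: bond orders are Wiberg bond orders in the IAO basis, at B3LYP-D3(BJ)/def2-SVP. The transition state is early in all six members. With carbon on C1, C6-C5 has made 31% of its change in bond order at the transition state of the tert-butyl member, C6-C5 has made 32% of its change in bond order at the transition state of the trifluoromethyl member and C6-C5 has made 33% of its change in bond order at the transition state of the methyl member. With silicon on C1, C6-C5 has made 29% of its change in bond order at the transition state of the trimethylsilyl member. With a halogen on C1, C6-C5 has made 31% of its change in bond order at the transition state of the chloro member and C6-C5 has made 34% of its change in bond order at the transition state of the fluoro member.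

Does the reaction energy go along with the barrier here?

Among the six members, in every pair that differs in both, apart from the chloro and methyl pair, the lower barrier in electronic energy above the reactant at its lowest located minimum at ωB97M-V/def2-TZVP//B3LYP-D3(BJ)/def2-SVP in the gas phase goes with the lower reaction energy between the separate, relaxed molecules of the two sides.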